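I begin with the drawing: `[c:2]1c(c(cc(c1)/C=C1/C(N(C(=O)S1)CC(CC(F)(F)F)CC(F)(F)F)=O)C(F)(F)F)OC[CH:8]=[CH2:5]>>FC(c1cc(c[c:2]2c1OC[C@H:8]2[CH2:5])/C=C1\SC(N(C1=O)CC(CC(F)(F)F)CC(F)(F)F)=O)(F)F`. C2 is the radical centre, a carbon of the benzene ring. One ring neighbour of C2 carries one hydrogen. The other ring neighbour carries the ether oxygen. That oxygen is bonded to a methylene group, and this methylene group is bonded to C8. C8 is the inner carbon of the alkene and carries one hydrogen. C5 is the terminal methylene carbon of that alkene. The ring carbon bonded to the oxygen has the trifluoromethyl group on its next ring carbon.

Now the bonds. C8-C2 forms. As drawn, no bond breaks. C5-C8 turns into a single bond. In the product C5 is the radical centre. The product also has a new five-membered ring, with the oxygen in it.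

Read left to right, the step is a five-membered ring closure by an aryl radical on an allyl group.

I take the geometry now. How long is the forming bond at the transition state? And what does the alkene bond look like there? The calculation shows C8-C2 at 2.32 Å at the transition state, with a C5-C8 separation of 1.34 Å at the saddle point. For comparison, I set down C5-C8 at 1.32 Å at the path's reactant end. The new ring shows C8-C2 at 1.52 Å at the product end, with C5-C8 at 1.48 Å at the product end of the path.

Next question: how large is the barrier? For the energies, the scale is gas-phase free energy (low modes after Grimme, at 298 K and 1 atm), from the minimum on the reactant side. Coordinates and energies are those of the neural network potential OrbMol v2. The computation returns a barrier that comes to 2.6 kcal/mol. One question remains: where does the step end? I write down a reaction energy that comes to -33.8 kcal/mol from the first minimum to the last. The path started from a single initial conformer. The potential mimics ωB97M-V with def2-TZVPD.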